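`C/[N:5]=[CH:6]/[O:2][CH:4]=O>>C[N:5]([CH:6]=[O:2])[CH:4]=O`

`CC(C)[C:4](=O)[O:2]/[CH:6]=[N:5]/C>>CC(C)[C:4](=O)[N:5](C)[CH:6]=[O:2]`

Taken from left to right as drawn, each of the two reactions is a Mumm rearrangement.

The hydrogen member and the isopropyl member share the same four reacting atoms: O2, C4, N5 and C6. On the left-hand side of each reaction, O2 links the carbonyl carbon C4 to C6, and C6 carries a double bond to N5, which bears a methyl group. On the right-hand side of each, N5 joins two carbonyl carbons, C4 and C6. The right-hand side has the new bond N5-C4, and O2-C4 is lost; C6-O2 rises to a double bond, and C6-N5 drops to a single bond. One group separates the two members: the hydrogen member has a hydrogen atom on C4, and the isopropyl member has an isopropyl group there. On each side of each reaction, that group sits directly on C4, itself an atom whose bonds change.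

The four reaction energies are electronic energies, computed at B3LYP-D3(BJ)/def2-SVP; a difference of 1.0 kcal/mol or less is too close to call; above that, the lower reaction energy is the more negative or less positive one; the structures of reactants and products were optimised once, in the gas phase, and both media use them; both reaction energies are defined alike: the difference between the reactant and the product, each at its lowest located minimum, with the left-hand side subtracted.

The hydrogen member's reaction energy in the gas phase amounts to -23.0 kcal/mol, the isopropyl member's to -21.2 kcal/mol; the difference comes to 1.8 kcal/mol, and the lower value belongs to the hydrogen member.

The hydrogen member has a reaction energy of -24.0 kcal/mol in a conductor-like polarizable continuum model of toluene, the isopropyl member one of -21.7 kcal/mol; the difference comes to 2.3 kcal/mol, and the lower value belongs to the hydrogen member.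

The difference, the isopropyl member's reaction energy less the hydrogen member's, is itself a reaction energy: that of a formal exchange, the isopropyl member's reaction run forwards and the hydrogen member's run backwards.

The hydrogen member's reaction energy shifts by -1.0 kcal/mol between the gas phase and the conductor-like model of toluene; the isopropyl member's shifts by -0.5 kcal/mol; the difference between the two changes by 0.5 kcal/mol, from +1.8 kcal/mol to +2.3 kcal/mol.

From 117 reactions of this class 141 pairs were formed and counted: the median shift of a reaction energy is 0.5 kcal/mol in size, the median change of a difference 0.3 kcal/mol; eight in ten differences change by 0.6 kcal/mol or less; a lower member is named in the gas phase in 100 pairs; in the conductor-like model of toluene that member stays lower in 97, gives way in none, and the call is too close in 3; the pairs counted for the class include this pair.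

For a pair of the class that was not counted, take the difference as it stands in the gas phase and use that value in the conductor-like model of toluene: eight pairs out of ten stay within 0.6 kcal/mol; the ranking is kept in 97 of 100 ranked pairs; a difference changes by 0.3 kcal/mol in the median, a reaction energy on its own shifts by 0.5 kcal/mol: more, though not twice as much; agreement between the two settings is counted; the accuracy of the continuum model is a separate matter.

This pair: a change of 0.5 kcal/mol in the difference, within the 0.6 kcal/mol that covers eight pairs in ten; the hydrogen member stays the lower member, in the gas phase and in the conductor-like model of toluene.

How often such an estimate holds was counted on some computed cases of the class; for further cases it may hold less often.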